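The question is which bonds change in the step `C[C:5](C)=[S+:2][O-:1].C[C:7]#[C:3]c1cccc(Cl)c1>>C[C:5]1(C)[S:2][O:1][C:7](C)=[C:3]1c1cccc(Cl)c1`, and what barrier it has.

Start with the groups on the reacting atoms. In `C[C:5](C)=[S+:2][O-:1]`, C5 carries two methyl groups and a double bond to S2, and S2 carries O1. S2 bears a formal positive charge and O1 a formal negative one. C5, S2 and O1 thus make a chain of three atoms, with C5 and O1 at its ends. In `C[C:7]#[C:3]c1cccc(Cl)c1`, the triple bond C3-C7 has a methyl group on C7 and a chlorophenyl ring on C3, with the chlorine meta to the ring carbon joined to C3. Neither alkyne carbon bears a hydrogen.

Now read the product, `C[C:7]1=[C:3](c2cccc(Cl)c2)[C:5](C)(C)[S:2][O:1]1`. C5 is joined to C3 and O1 is joined to C7, so each end of the chain has added to one end of the triple bond. Two bonds form, C5-C3 and O1-C7. The chain and the two alkyne carbons close a ring of five atoms, which run C5, S2, O1, C7, C3 around it. C5-S2 drops to a single bond, and C3-C7 drops to a double bond inside the ring. S2-O1 is drawn single on both sides. No bond breaks in the drawing, and the formal charges on S2 and O1 are gone from the product. The orientation can be read directly: the carbon with the two methyl groups is bonded to the aryl-bearing carbon, and the oxygen to the methyl-bearing carbon. All of this belongs to the same step, and at its saddle point the reacting atoms form a ring of five atoms.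

Each number in a solvent rests on single points at the gas-phase geometries, in electronic energy at B3LYP-D3(BJ)/def2-SVP, and is set against the gas phase; the barrier is counted from the complex of the two partners; up to 0.5 kcal/mol counts as about the same. The calculation gives the ring closure a barrier of 24.1 kcal/mol in the gas phase. The conductor-like model raises the barrier by 2.0 kcal/mol in acetonitrile and raises it by 1.1 kcal/mol in toluene. SMD raises the barrier by 1.5 kcal/mol in acetonitrile and raises it by 0.6 kcal/mol in toluene. For each solvent the two continuum models, the conductor-like one and SMD, give barriers within 0.5 kcal/mol of each other. By charge is meant the IAO charge. The labelled atoms are O1 and S2 of the sulfur-oxygen unit, the carbon C5 bonded to S2, and the alkyne carbons C3 and C7, and at them C5-C3 and O1-C7 form, C5-S2 drops to a single bond and C3-C7 drops to a double bond. At the transition state the labelled atoms bear 0.34 e less charge, signs aside, than at the reactant end of the path. Take 100 steps computed alike whose labelled atoms bear over 0.10 e less charge, signs aside, at the transition state: acetonitrile in the conductor-like model lowers the barrier in 31 of them, leaves it about the same in 35 and raises it in 34; this step is among the 34 with the higher barrier; in SMD acetonitrile raises this step's barrier.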